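`[CH:1]#[N+:5][NH-:4].C[C:3](C)=[CH:8]C1CCCC1`

A: How do I work through this reaction, starting from the two molecules and ending at the ring?

B: Let us take it patiently, and begin with the ring of five atoms in which the bonds change. Walk round it: C1, N5, N4, C8, C3, and back to C1. Three of those atoms, C1, N5 and N4, sit in one reactant, and the other two, C3 and C8, sit in the other. Here is the step as drawn: `[CH:1]#[N+:5][NH-:4].C[C:3](C)=[CH:8]C1CCCC1>>C[C:3]1(C)[CH:1]=[N:5][NH:4][C@@H:8]1C1CCCC1`. The step drawn here, read from left to right, is a 1,3-dipolar cycloaddition of a nitrile imine to an alkene.

Now read each molecule slowly. In `[CH:1]#[N+:5][NH-:4]`, C1 carries one hydrogen and a triple bond to N5. N5 bears the formal positive charge, and N4, which carries one hydrogen, bears the formal negative charge. In `C[C:3](C)=[CH:8]C1CCCC1`, C3 carries two methyl groups and a double bond to C8, and C8 carries one hydrogen and the cyclopentyl ring. Now turn to `C[C:3]1(C)[CH:1]=[N:5][NH:4][C@@H:8]1C1CCCC1`. There C1 is bonded to C3 and N4 is bonded to C8, so two bonds form: C1-C3 and N4-C8. C3-C8 drops to a single bond. C1-N5 is drawn triple on the left and double on the right, and the formal charges are gone. The two methyl groups stay on C3, and the cyclopentyl ring stays on C8.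

Two conventions come next. Here the level is B3LYP-D3(BJ)/def2-SVP in the gas phase, energies are told in electronic energy and a barrier is measured from the complex of the two partners, save where something else is named. The bond orders are of Wiberg's kind, in the IAO basis and the charges are IAO charges.

Now we can walk along the path, from the reactant end to the product end. Where does the transition state lie? 28% of the stretch of the path in which the bonds change lies before the transition state. Look at C1-C3 and N4-C8 at that place. 28% into the stretch of the path in which the bonds change, the electronic energy at B3LYP-D3(BJ)/def2-SVP in the gas phase stands at 14.4 kcal/mol above the complex of the two partners; C1-C3 is 2.27 Å long (bond order 0.26), N4-C8 is 2.48 Å long (0.21). How high is the barrier? The calculation gives a 14.4 kcal/mol barrier at B3LYP-D3(BJ)/def2-SVP in the gas phase, in electronic energy, above the complex of the two partners, with a 15.9 kcal/mol barrier at ωB97M-V/def2-TZVP//B3LYP-D3(BJ)/def2-SVP in the gas phase, in electronic energy, above the complex of the two partners beside it. How far have the two forming bonds come at the transition state? Early or late is judged here by the bond orders: on average the two forming bonds have come 24% of their way at the transition state (early under 40%, late over 60%), which makes it early; the place on the way, in per cent of the stretch, is a second measure. The path runs in one stage.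

Then look again at C1-C3 and N4-C8. 76% into the stretch of the path in which the bonds change, the electronic energy at B3LYP-D3(BJ)/def2-SVP in the gas phase stands at 17.7 kcal/mol below the complex of the two partners; C1-C3 is 1.65 Å long (bond order 0.89), N4-C8 is 2.03 Å long (0.73). At 76% of that stretch the path is not yet at its end: the energy there lies 37.0 kcal/mol above the minimum at the product end of the path. The optimised structures at the two ends give a reaction energy of -54.7 kcal/mol at B3LYP-D3(BJ)/def2-SVP in the gas phase, in electronic energy, between the minima at the two ends of the path.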